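Which bonds change in `[cH:1]1[cH:10][n:11][n:9][cH:8][n:3]1.CN(C)[CH:7]=[CH2:5]>>CN(C)[C@@H:7]1[C@H:10]2[CH:1]=[N:3][C@H:8]([N:9]=[N:11]2)[CH2:5]1`, and what does each reacting atom bear in the product?

The step drawn here, read from left to right, is a Diels-Alder reaction of an azine with an alkene.

Two bonds have to be made, C10-C7 and C8-C5, and no bond breaks outright; every other change is a change of bond order. The azine is an unsaturated six-membered ring of three carbon atoms and three nitrogen atoms, read round as C1, C10, N11, N9, C8, N3 and back to C1. N11 and N9 stand side by side, N3 stands between C8 and C1, and each of the ring carbons C1, C10 and C8 carries one hydrogen. The two ring carbons that react, C10 and C8, are separated by N11 and N9 along one path round the ring and by C1 and N3 along the other. The alkene carries a dimethylamino group and one hydrogen on C7, and C5 is its methylene end. C7 bonds to C10, the ring carbon next to C1. C5 bonds to C8, the ring carbon between N9 and N3. In the azine, C10-N11, N9-C8, C1-C10 and C8-N3 each drop to a single bond, while N11-N9 and C1-N3 each rise to a double bond. In the alkene, C7-C5 drops to a single bond. The nitrogen of the dimethylamino group and its two methyl groups take part in none of these changes.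

The product is bicyclic: C10 and C8 are its bridgeheads, each with one hydrogen, joined by three bridges of two atoms, namely C1 and N3, N11 and N9, and the new bridge of C7 and C5. C7 now bears the dimethylamino group and one hydrogen, and C5 bears two hydrogens.

B3LYP-D3(BJ)/def2-SVP for energies, geometries and harmonic frequencies alike, ideal gases at 298.15 K and 1 atm each; in this class two molecules meet at the saddle point, and barriers count from the separated molecules. A Gibbs free energy of activation adds to the electronic barrier the changes in zero-point energy, thermal enthalpy and, times minus the temperature, entropy. The barrier goes from 10.1 kcal/mol in electronic energy to 25.0 kcal/mol in free energy: by +14.9 kcal/mol. Two molecules become one unit at the saddle point, so free motion turns into vibration: the entropy term alone comes to +13.7 kcal/mol. In the 223 reactions counted for this class the median correction is +16.0 kcal/mol, four in five from +15.1 kcal/mol to +17.0 kcal/mol; here it lies under that range. A margin of 1.0 kcal/mol around the electronic barrier plus 16.0 kcal/mol took in at least four in five of these reactions: keep it for a further reaction. Here: 10.1 kcal/mol plus 16.0 kcal/mol makes 26.1 kcal/mol, against 25.0 kcal/mol computed: 1.1 kcal/mol apart, outside the margin.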